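What can be read off the two structures before any number is asked for? The first partner, `C[CH:5](O)[NH2:6]`, has a carbon C5 that carries a methyl group, a hydroxyl group, the hydrogen H5 and the amino nitrogen N6, which in turn holds H6. The second partner, `[H]/[N:1]=[CH:7]\N=C`, has a carbon C7 drawn with a double bond to the terminal nitrogen N1 and a single bond to a second nitrogen, itself doubly bonded to a methylene end. The products are `[H]/[N:6]=[C:5](\C)O` and `C=N[CH2:7][NH2:1]`. Two hydrogens must therefore cross over. C5-H5 breaks and H5-C7 forms. N6-H6 breaks and H6-N1 forms. C5-N6 rises to a double bond, and C7-N1 drops to a single bond. The six reacting atoms lie in one ring at the transition state.

What would one expect from that alone? The forecaster reasoned that the hydroxyl and amino groups on C5 should make H5 easy to give up. It reasoned that letting H6 go from N6 in the same step would leave a neutral imine, so that the two transfers should help each other. The forecaster argued that the two nitrogens next to C7 would steady the charge that builds as H5 arrives, and it expected an accessible barrier on those grounds. The forecaster thought that a hydrogen should pass between two nitrogens with greater ease than between two carbons, so it expected N6-H6 to change before H5-C7. It expected a single saddle with no intermediate. The forecaster pictured the heavy atoms midway between the two bonding patterns and guessed a central transition state.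

A sceptic needs conventions before trusting any figure. On the energies: energies are given in electronic energy at B3LYP-D3(BJ)/def2-SVP in the gas phase, unless something else is named, and a barrier is counted from the complex of the two partners. On the bonds: bond orders are Wiberg bond orders in the IAO basis.

Where do the four hydrogen contacts stand at the reactant end of the stretch? The calculation finds that 1% into the stretch of the path in which the bonds change, the electronic energy at B3LYP-D3(BJ)/def2-SVP in the gas phase stands at 15.3 kcal/mol above the complex of the two partners; H5-C7 is 1.84 Å long (bond order 0.06), H6-N1 is 1.84 Å long (0.08), C5-H5 is 1.11 Å long (0.85), N6-H6 is 1.03 Å long (0.84).

The next thing to look at is the top of the path, and how each hydrogen sits between its two heavy atoms there. The calculation finds that 52% into that stretch the energy stands at 37.1 kcal/mol; H5-C7 is 1.38 Å long (bond order 0.44), H6-N1 is 1.28 Å long (0.46), C5-H5 is 1.35 Å long (0.46), N6-H6 is 1.28 Å long (0.46). Where on the path is the saddle point? In the calculation the transition state comes at 52% of the stretch of the path in which the bonds change. On its position, the blind forecast that the transition state would be central holds: judged by how far the bond changes have come, the transition state is central.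

How high is the climb, then? The calculation gives a barrier of 37.1 kcal/mol in electronic energy above the complex of the two partners at B3LYP-D3(BJ)/def2-SVP in the gas phase. Single-point energies on the same geometries give a barrier of 43.7 kcal/mol in electronic energy above the complex of the two partners at ωB97M-V/def2-TZVP//B3LYP-D3(BJ)/def2-SVP in the gas phase. On the height, the blind forecast of 27.0 kcal/mol for the barrier in electronic energy above the complex of the two partners at B3LYP-D3(BJ)/def2-SVP in the gas phase came out 10.1 kcal/mol too low.

Do the two new bonds to hydrogen appear jointly or in sequence? The calculation finds that along the path H6-N1 and H5-C7 change together. On the sequence, the blind forecast that N6-H6 would change before H5-C7 along the path stays open: the calculation does not settle it. What remains to be asked is the number of stages, and here the forecast that the path would run in one stage holds: the path runs in one stage.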